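`CC[C:6]1=[CH:8][CH:3]=[CH:1][C@@H:7]1[B:5](C)C`

B5-C1 forms and B5-C7 breaks, and you read both off this reaction: `CC[C:6]1=[CH:8][CH:3]=[CH:1][C@@H:7]1[B:5](C)C>>CC[C:6]1=[CH:7][C@@H:1]([B:5](C)C)[CH:3]=[CH:8]1`. As drawn, from left to right, this step is a [1,5]-sigmatropic shift of a boryl group around a cyclopentadiene ring.

What are you looking at in the reactant? It is a ring of five carbons, and if you walk round it you meet C6, C8, C3, C1 and C7, and then C6 again. Two ring bonds are drawn double, C8-C6 and C1-C3, and the bond C3-C8 between them is drawn single. C7 is the one ring carbon that belongs to neither double bond.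

Where is the boron? B5 is bonded to C7 and carries two methyl groups. C7 also bears a hydrogen. What sits next to C7 in the ring? On one side you find C6, which bears an ethyl group. On the other side you find C1, which bears a hydrogen, and this is the carbon that receives the boron. C8 and C3 each bear one hydrogen.

Now take the changes one at a time. B5-C7 breaks and B5-C1 forms. What do the ring bonds have to do in answer? C7-C6 rises to a double bond, and so does C3-C8. C1-C3 drops to a single bond, and so does C8-C6. All five ring atoms stay joined in the same sequence.

In the product, `CC[C:6]1=[CH:7][C@@H:1]([B:5](C)C)[CH:3]=[CH:8]1`, the new ring double bonds are C7-C6 and C3-C8, C1 bears B5 and its hydrogen, and C7 bears one hydrogen.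

Electronic energies in the gas phase, barriers from the reactant at its lowest located minimum; both levels on geometries from B3LYP-D3(BJ)/def2-SVP. The barrier of this step: 3.3 kcal/mol at B3LYP/def2-SVP; 3.6 kcal/mol at B3LYP-D3(BJ)/def2-SVP; the move, +0.3 kcal/mol. In its class, 44 steps computed alike, the same change comes to +0.1 kcal/mol in the median and to between -0.9 kcal/mol and +0.8 kcal/mol in eight of ten: this step lies inside that span. Between B3LYP/def2-SVP and B3LYP-D3(BJ)/def2-SVP the class's median move is small, +0.1 kcal/mol: on a next step of this class computed alike it is the allowance that counts: 1.0 kcal/mol around the barrier at B3LYP/def2-SVP with the median added, as in eight of ten or more of these steps. This step's own sum, 3.4 kcal/mol, misses its barrier at B3LYP-D3(BJ)/def2-SVP by 0.2 kcal/mol: within the allowance; without the median added the miss is 0.3 kcal/mol; this step is itself among the 44 steps counted.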